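`C[N:4](C)[CH2:3][C@:7](C)(N)[C:1]#N`

Notes to self on this fragmentation. Read the structure first. C7 carries four groups: a methyl group, an amino group, the cyano group through C1, and the methylene carbon C3. C3 in turn carries the dimethylamino nitrogen N4. In the drawing N4 sits two bonds from C7 and three from C1.

The reaction as drawn: `C[N:4](C)[CH2:3][C@:7](C)(N)[C:1]#N>>C[C:7](N)=[CH2:3].C[N:4](C)[C:1]#N`.

Setting the two sides against each other, N4-C1 forms, C7-C1 breaks, C3-N4 breaks, and C7-C3 rises to a double bond. The dimethylamino group thus moves from C3 to C1, and the amino and methyl groups stay on C7. At the transition state the reacting atoms N4, C3, C7 and C1 form a ring of four atoms.

From these structures the forecaster reasoned that N4 would act as the nucleophile and C1 as the electrophilic partner. It expected the motion to start with N4 attacking C1. The forecaster argued that N4-C1 should change before C3-N4, since breaking C3-N4 first would leave an unstabilized charge on C3. A nitrogen bound to both C3 and C1 was thought to be a tolerable arrangement. The amino group on C7 should help C7-C1 loosen once N4 had begun to bond to C1. The forecaster pictured a path in two stages: N4 bonding to C1 with C7-C1 loosening, then C3-N4 rupturing as the double bond formed. The forecaster judged that the transition state should be central, with bond formation advanced and the cleavage of C3-N4 still under way. The forecaster reasoned that the barrier would be set by the tight ring of four atoms and a weak leaving tendency at a saturated carbon.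

Now along the path. The level is B3LYP-D3(BJ)/def2-SVP in the gas phase and the energies are given in electronic energy, unless something else is named; a barrier is counted from the minimum at the reactant end of the path. Bond orders are Wiberg bond orders in the IAO basis and charges are IAO charges.

Start with the bonds around N4 and C1. At 49% of the stretch of the path in which the bonds change the electronic energy at B3LYP-D3(BJ)/def2-SVP in the gas phase is 67.1 kcal/mol above the minimum at the reactant end of the path, with N4-C1 at 1.56 Å (bond order 0.72), C7-C1 at 1.60 Å (0.80), C3-N4 at 1.94 Å (0.69).

Where does the transition state lie? The transition state lies at 62% of the stretch of the path in which the bonds change. The blind forecast that the transition state would be central holds: the three forming and breaking bonds have made 56% of their change in bond order at the transition state, on average: by that measure (under 40% early, over 60% late) it is central; where it lies on the way, in per cent of the stretch, is another measure.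

For the climb to that saddle point the calculation has a 78.5 kcal/mol barrier in electronic energy above the minimum at the reactant end of the path at ωB97M-V/def2-TZVP//B3LYP-D3(BJ)/def2-SVP in the gas phase. The path's own figure is a 71.1 kcal/mol barrier in electronic energy above the minimum at the reactant end of the path at B3LYP-D3(BJ)/def2-SVP in the gas phase. The blind forecast of 52.0 kcal/mol for the barrier in electronic energy above the minimum at the reactant end of the path at B3LYP-D3(BJ)/def2-SVP in the gas phase lies 19.1 kcal/mol under the calculated value.

Do the bonds change together or one after the other? Along the path C7-C1 lags behind N4-C1. In the computed profile of the bonds, N4-C1 reaches half of its change at 41% of the stretch of the path in which the bonds change; C7-C1 reaches half of its change at 69% of that stretch; C3-N4 reaches half of its change at 57% of that stretch.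

Now N4-C1 against C3-N4. The blind forecast that N4-C1 would change before C3-N4 along the path has the numbers leaning in its favour: they put N4-C1 ahead, though not by enough on every measure for a firm call. The forecast that the path would run in two stages does not hold: along the path the bonds change in one stage.

One more look at C1 and C3. At 97% of the stretch of the path in which the bonds change the electronic energy at B3LYP-D3(BJ)/def2-SVP in the gas phase is 40.4 kcal/mol above the minimum at the reactant end of the path, with N4-C1 at 1.35 Å (bond order 1.11), C7-C1 at 2.30 Å (0.07), C3-N4 at 2.43 Å (0.02). At 97% of that stretch the path is not yet at its end: the energy there lies 35.1 kcal/mol above the minimum at the product end of the path. The whole step carries a reaction energy of 5.3 kcal/mol in electronic energy between the minima at the two ends of the path at B3LYP-D3(BJ)/def2-SVP in the gas phase.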